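`O=C1NC(=S)S/C1=C\c1cc(Cl)c[c:2]([I:4])c1.[Cu:3]<-1(<-[n]2c(cccc2)-c2[n]1cccc2)[N:1]1CCCC1=O`

The ligands on Cu3 stay in place across the step, and the chlorine and the sulfur-bearing ring stay on the aryl group. Here is the step: `O=C1NC(=S)S/C1=C\c1cc(Cl)c[c:2]([I:4])c1.[Cu:3]<-1(<-[n]2c(cccc2)-c2[n]1cccc2)[N:1]1CCCC1=O>>[Cu:3]<-1([I:4])([N:1]2C(=O)CCC2)(<-[n]2ccccc2-c2cccc[n]12)[c:2]1cc(cc(Cl)c1)/C=C1\SC(NC1=O)=S`. The drawing shows an oxidative addition of an aryl halide to a neutral copper complex. I look at the metal first. At the start Cu3 holds bipyridine and a deprotonated pyrrolidinone. I4 sits on C2 of the aryl ring, and the chlorine sits meta to it. At the start the two drawn molecules make up a single complex. The aryl halide is not yet bound to Cu3 at the start, and its approach is part of the climb. The neural network potential OrbMol v2 gave the energies and coordinates. All three points were computed with paired spins, as a singlet. This is a single step of the cycle, from a complex taken as already formed. As drawn, Cu3-C2 and Cu3-I4 form while C2-I4 breaks.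

The forecaster had the structures, the type of step, the method and a remark on the start, but no number. The forecaster reasoned that the ring nitrogens and the deprotonated lactam nitrogen pushed electron density onto Cu3 and helped it attack the carbon-iodine bond. It judged that copper still resisted losing electrons, and it expected a substantial barrier. It reasoned that the chlorine and the electron-poor vinyl heterocycle lowered the acceptor orbital of the ring and helped modestly, with little hindrance, as neither sat ortho to C2. It also judged that the ring amide hydrogen held the start together through a contact with the lactam, and that partly losing this contact on the way to the saddle point raised the barrier. The forecaster expected the end to lie clearly above the start, as the new bonds to Cu3 did not fully repay the broken carbon-iodine bond and the lost stabilisation of the filled metal shell. It pictured the saddle point as a fairly late three-centre arrangement, with Cu3-C2 almost formed and C2-I4 stretched.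

Now I turn to the calculation. OrbMol v2 was fitted to ωB97M-V/def2-TZVPD; a small network trained at that level on similar steps corrected its electronic energies. I take the energies first and the geometry after them. The scale is gas-phase electronic energy, from the first minimum, unless noted. The step takes a climb of 29.3 kcal/mol in electronic energy to the saddle point. A single conformer and arrangement of the partners was followed, and a lower one may exist. I set that beside the forecast. The guess of 27.0 kcal/mol for the barrier in electronic energy was 2.3 kcal/mol too low. The free energy gives a barrier that comes to 28.3 kcal/mol in free energy (298 K, one atmosphere, low modes treated after Grimme). The thermal terms were taken from the uncorrected potential. Now I go to the end of the step. The step ends 23.7 kcal/mol above its start in electronic energy. For the end minus the start in electronic energy the forecast stood at 12.0 kcal/mol, 11.7 kcal/mol too low. The free energy of the step at 298 K comes to 21.9 kcal/mol. Now the geometry. I begin with the bond that breaks. At the saddle point C2-I4 measures 2.40 Å; it is 2.09 Å before the step and 3.04 Å after the step. The guess for C2-I4 at the saddle point, 2.35 Å, ended up 0.05 Å too short. Then I read the new bonds on the metal. Cu3-C2 is 2.06 Å at the transition state and 1.90 Å after the step. The guess for Cu3-C2 in the transition structure, 2.00 Å, proved 0.06 Å too short. Cu3-I4 goes from 2.54 Å at the saddle point to 2.49 Å after the step. The lactam nitrogen gets a look too. At the saddle point Cu3-N1 is 1.97 Å, after the step 1.90 Å. The angles come last. At the transition state the angle C2-Cu3-I4 is 62°, after the step 87°. At the saddle point the angle N1-Cu3-C2 is 93°, after the step 85°. One nitrogen of the chelating ligand is held only loosely by copper once this step has ended.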